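`C/[CH:6]=[CH:4]/C(=[OH+])[C:1](F)=[CH2:5]`

The bond to be made is C5-C6, the new bond in `C/[CH:6]=[CH:4]/C(=[OH+])[C:1](F)=[CH2:5]>>C[C@@H:6]1[CH2:5][C+:1](F)C(O)=[CH:4]1`. As drawn, from left to right, this step is a Nazarov cyclisation. No bond breaks in this step. C5-C1 drops to a single bond, and C4-C6 drops to a single bond.

The reactant is an open-chain cation. The unlabelled carbon at its centre carries a doubly bonded oxygen, and that oxygen bears one hydrogen and the formal positive charge. Two carbon-carbon double bonds flank this central carbon. On one side stands C4, which bears one hydrogen and is double bonded to C6; C6 bears one hydrogen and a methyl group. On the other side stands C1, which bears the fluorine and is double bonded to C5, a methylene end. C5 and C6 are the two outer atoms of this five-carbon array of C5, C1, the central carbon, C4 and C6, and they are the atoms that the new bond joins.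

The product is a five-membered carbocycle, closed by C5-C6. A carbon-carbon double bond now joins C4 to the ring carbon that carries the oxygen, and this oxygen is a neutral hydroxyl group. C1 bears the fluorine and the formal positive charge. C5 is a ring methylene, and C6, which bears the methyl group and one hydrogen, is a stereocentre of the drawn product.

Barriers from the reactant at its lowest located minimum, in electronic energy, in the gas phase, on geometries optimised at B3LYP-D3(BJ)/def2-SVP. From M06-2X/def2-TZVP to ωB97M-V/def2-TZVP this step's barrier goes from 23.3 kcal/mol to 22.4 kcal/mol: by -0.9 kcal/mol. Of its class 130 steps are computed alike: for them that move has a median of -0.7 kcal/mol, and eight of ten lie between -1.4 kcal/mol and -0.2 kcal/mol: this step lies inside that span. What to allow for on a next step of this class computed alike: 0.7 kcal/mol around the barrier at M06-2X/def2-TZVP with the class's median added, as in eight of ten or more of these steps. For this step the sum is 22.6 kcal/mol and the barrier at ωB97M-V/def2-TZVP 22.4 kcal/mol: 0.2 kcal/mol apart, within the allowance; taken as it is, the barrier at M06-2X/def2-TZVP misses that at ωB97M-V/def2-TZVP by 0.9 kcal/mol; this step is itself among the 130 steps counted.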